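Which bonds have to be made and broken, and between which labelled atoms, in `C[N:9]=[CH2:5].[H]/N=[CH:8]\[NH2:1]>>[H]/N=[CH:8]\[N:9](C)[CH2:5][NH2:1]`? Sorted by what happens to the bonds, this step stands with steps that start from two molecules, from a public data set, recomputed at one level, in which likewise two carbon-nitrogen bonds form, a carbon-nitrogen bond breaks and a carbon-nitrogen double bond becomes a single bond. In the steps of one class the same bonds change and the same ones share an atom; the members have at most 10 non-hydrogen atoms.

Read the labels and you have the answer: C5-N1 forms, N9-C8 forms, N1-C8 breaks, and C5-N9 drops to a single bond. What are the two molecules? Take `[CH2:5]=[N:9]C`: it is an imine, C5 is a methylene end joined by its double bond to N9, and N9 carries a methyl group. Then `[H]/N=[CH:8]\[NH2:1]` is formamidine: C8 bears one hydrogen, a double bond to a nitrogen with its own hydrogen, and the amino group N1. Which atoms take part in the exchange? C5, N9, C8 and N1, and at the saddle point these reacting atoms form a ring of four atoms. What do you find new in `[H]/N=[CH:8]\[N:9](C)[CH2:5][NH2:1]`? N9 now bears three single bonds, to the methyl group, to C5 and to C8, and C5 is a methylene carbon linking N9 to the amino group N1. C8 now bears N9 in the place of N1.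

Measured from the separated molecules, the two barriers share one level, B3LYP-D3(BJ)/def2-SVP in the gas phase, which also gave geometries and harmonic frequencies; in this class two molecules meet at the saddle point. Vibrations keep half a quantum each even at absolute zero: the zero-point energy; its change on the way to the saddle point goes into the barrier. This step has an electronic barrier of 49.5 kcal/mol; with zero-point energy it stands at 51.2 kcal/mol: a correction of +1.7 kcal/mol. Four in five of 102 counted steps of the class show a correction from +0.1 kcal/mol to +1.9 kcal/mol, median +1.2 kcal/mol; this step's correction lies inside that range. With only the electronic barrier of a further step in hand: add 1.2 kcal/mol, keep 1.1 kcal/mol as margin; at least four of five counted steps lay inside. Here: 49.5 kcal/mol plus 1.2 kcal/mol makes 50.7 kcal/mol, against 51.2 kcal/mol computed: 0.5 kcal/mol apart, inside the margin.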